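Start with what is drawn. The first partner, `Cl[C:6]#[N+:4][N-:8]c1ccccc1`, carries a chlorine on its carbon end, C6, and a phenyl ring on its nitrogen end, N8, with N4 in the middle. The second partner, the alkyne `CS[C:2]#[C:5]C`, carries a methylthio group on C2 and a plain methyl group on C5. Each partner has two different ends, and they can be joined in two ways. Both ways build a ring of five atoms from C6, N4, N8 and the two alkyne carbons, and each makes two new bonds.

One way is `Cl[C:6]#[N+:4][N-:8]c1ccccc1.CS[C:2]#[C:5]C>>CS[c:2]1[n:8](-c2ccccc2)[n:4][c:6](Cl)[c:5]1C`. Here C6-C5 forms and N8-C2 forms. The sulfur-bearing carbon ends up on the phenyl nitrogen, and the product is `CSc1c(C)c(Cl)nn1-c1ccccc1`. This is the methylthio-bearing carbon at nitrogen path. The other way is `Cl[C:6]#[N+:4][N-:8]c1ccccc1.CS[C:2]#[C:5]C>>CS[c:2]1[c:6](Cl)[n:4][n:8](-c2ccccc2)[c:5]1C`. Here C6-C2 forms and N8-C5 forms. The sulfur-bearing carbon ends up on the chlorine-bearing carbon, and the product is `CSc1c(Cl)nn(-c2ccccc2)c1C`. This is the methylthio-bearing carbon at carbon path.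

The forecaster reasoned that the chlorine would make C6 the electrophilic end of the dipole. It reasoned that N8 would be the nucleophilic end. The forecaster expected that a sulfur lone pair would push electron density onto C5 and leave C2 able to take up negative charge. The best match should then be C6 with C5 and N8 with C2. The forecaster argued that the phenyl-bearing nitrogen would sit comfortably beside the sulfur-bearing carbon because the methylthio group could swing away. The forecaster thought that the reverse pairing would fight the polarization of the alkyne. The forecaster expected that the methylthio-bearing carbon at nitrogen path would have the lower barrier, and it guessed a size for the gap.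

Barriers are counted from the separated molecules; unless something else is named they are given in electronic energy, in the gas phase, at ωB97M-V/def2-TZVP//B3LYP-D3(BJ)/def2-SVP. The blind forecast that the methylthio-bearing carbon at nitrogen path would have the lower barrier does not hold: the barrier in electronic energy above the separated molecules at ωB97M-V/def2-TZVP//B3LYP-D3(BJ)/def2-SVP in the gas phase on the methylthio-bearing carbon at carbon path, 5.1 kcal/mol, is lower than that on the methylthio-bearing carbon at nitrogen path, 6.8 kcal/mol. As for the size of the gap, the blind forecast of 2.5 kcal/mol for the gap by which the methylthio-bearing carbon at nitrogen path would lie below the other, both barriers taken in electronic energy above the separated molecules at ωB97M-V/def2-TZVP//B3LYP-D3(BJ)/def2-SVP in the gas phase, came out 4.2 kcal/mol too large.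

Now to the structures at the top of each climb. In both paths the reacting atoms form a ring of five atoms at the transition state. Bond orders are Wiberg bond orders in the IAO basis, at B3LYP-D3(BJ)/def2-SVP.

Take the pairing of C6 with C5 and N8 with C2. The optimised structure has lengths of 2.34 Å for C6-C5 and 2.75 Å for N8-C2 at the transition state of the methylthio-bearing carbon at nitrogen path. C6-C5 has made 16% of its change in bond order, and N8-C2 has made 9% of its change in bond order.

Now take the pairing of C6 with C2 and N8 with C5. Here the saddle point shows lengths of 2.37 Å for C6-C2 and 2.56 Å for N8-C5 at the transition state of the methylthio-bearing carbon at carbon path. C6-C2 has made 15% of its change in bond order, and N8-C5 has made 11% of its change in bond order. At the transition state of the methylthio-bearing carbon at carbon path, C6-C2 and N8-C5 are about equally far along. For the whole fork, the transition state is early in both paths.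

Back to the two barriers: the barrier in electronic energy above the separated molecules at ωB97M-V/def2-TZVP//B3LYP-D3(BJ)/def2-SVP in the gas phase of the methylthio-bearing carbon at nitrogen path lies 1.7 kcal/mol above that of the methylthio-bearing carbon at carbon path. The methylthio-bearing carbon at carbon path is favoured over the methylthio-bearing carbon at nitrogen path, of the paths computed.

Next come the two ring products, built from the same five ring atoms with the groups in different places: the reaction energy in electronic energy between the separate, relaxed molecules of the two sides at ωB97M-V/def2-TZVP//B3LYP-D3(BJ)/def2-SVP in the gas phase on the methylthio-bearing carbon at carbon path, -115.7 kcal/mol, is lower than that on the methylthio-bearing carbon at nitrogen path, -114.6 kcal/mol. One further comparison closes the account: the barrier in electronic energy above the separated molecules at B3LYP-D3(BJ)/def2-SVP in the gas phase on the methylthio-bearing carbon at carbon path, 1.2 kcal/mol, and that on the methylthio-bearing carbon at nitrogen path, 0.8 kcal/mol, are about the same.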